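The first partner, `CC[c:4]1nc[cH:7][n:2][n:5]1`, is a six-membered ring with three nitrogens and one ethyl group. The ethyl group sits on C4, and C4 has a ring nitrogen on either side, one of them N5. Across the ring, C7 carries only a hydrogen and is bonded to N2, and N2 is bonded to N5. The second partner, `[CH:8]#[C:1]Cc1ncco1`, is a terminal alkyne. Its bare end, C8, carries a hydrogen, while C1 carries a methylene group that leads to an oxazole ring.

The step as drawn is `CC[c:4]1nc[cH:7][n:2][n:5]1.c1coc(C[C:1]#[CH:8])n1>>CC[c:4]1nc[cH:7][c:1](Cc2ncco2)[cH:8]1.[N:2]#[N:5]`. Two bonds form, C4-C8 and C7-C1, and two break, C4-N5 and N2-C7. The ethyl-bearing carbon therefore ends up joined to the alkyne's hydrogen-bearing end, and N2 and N5 leave the ring as a pair. As drawn, from left to right, this step is a Diels-Alder reaction of a triazine or pyridazine with an alkyne in which dinitrogen leaves in the same kinetic step. From the saddle point the path followed at this level leads down to the aromatic ring and dinitrogen; at the bicyclic adduct's geometry, far below the saddle point, it crosses a nearly flat shelf, falling only a little, without stopping at a minimum: on this path cycloaddition and loss of dinitrogen are one step.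

How high is the climb to the saddle point? Counted from where, and with which method? To put numbers on this, here the level is ωB97M-V/def2-TZVP//B3LYP-D3(BJ)/def2-SVP in the gas phase, energies are told in electronic energy and a barrier is measured from the separated molecules, save where something else is named. Counted that way, the step has a barrier of 21.3 kcal/mol at ωB97M-V/def2-TZVP//B3LYP-D3(BJ)/def2-SVP in the gas phase, in electronic energy, above the separated molecules.

A mixture of these two partners offers a second starting point, the complex at the reactant end of the path. Taken from that minimum, the same saddle point has a barrier of 27.1 kcal/mol at ωB97M-V/def2-TZVP//B3LYP-D3(BJ)/def2-SVP in the gas phase, in electronic energy, above the complex of the two partners. How far apart do the two zeros lie on the geometries' own method?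

Counted from the complex of the two partners the barrier in electronic energy at B3LYP-D3(BJ)/def2-SVP in the gas phase is 7.6 kcal/mol higher than counted from the separated molecules. Keep basis-set superposition in mind: with a double-zeta basis, partners that sit close use each other's basis functions, so the complex and the saddle point both come out a few kcal/mol too low relative to the separated molecules.

Now keep the structures and change the method. What does each one give for the same saddle point? One set of structures, the saddle point and the minima on both sides as optimised at B3LYP-D3(BJ)/def2-SVP, gives a barrier in electronic energy above the separated molecules in the gas phase of 17.3 kcal/mol at B3LYP-D3(BJ)/def2-SVP, 21.2 kcal/mol at B3LYP-D3(BJ)/def2-TZVP, 18.0 kcal/mol at M06-2X/6-31G(d), 17.4 kcal/mol at PBE0-D3(BJ)/def2-TZVP and 21.3 kcal/mol at ωB97M-V/def2-TZVP. How far does each sit from the method that made the geometries? Going from B3LYP-D3(BJ)/def2-SVP to B3LYP-D3(BJ)/def2-TZVP//B3LYP-D3(BJ)/def2-SVP, in electronic energy in the gas phase, raises the barrier, counted from the separated molecules, by 3.9 kcal/mol. In the same comparison, going from B3LYP-D3(BJ)/def2-SVP to M06-2X/6-31G(d)//B3LYP-D3(BJ)/def2-SVP, in electronic energy in the gas phase, moves the barrier, counted from the separated molecules, by 0.7 kcal/mol: the two values count as about the same. Likewise, going from B3LYP-D3(BJ)/def2-SVP to PBE0-D3(BJ)/def2-TZVP//B3LYP-D3(BJ)/def2-SVP, in electronic energy in the gas phase, moves the barrier, counted from the separated molecules, by 0.1 kcal/mol: the two values count as about the same.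

What remains is where the step leads: the substituted ring `CCc1cc(Cc2ncco2)ccn1` and dinitrogen, `N#N`. The step shows a -97.6 kcal/mol reaction energy at ωB97M-V/def2-TZVP//B3LYP-D3(BJ)/def2-SVP in the gas phase, in electronic energy, between the minima at the two ends of the path. The same path shows a -95.2 kcal/mol reaction energy at B3LYP-D3(BJ)/def2-SVP in the gas phase, in electronic energy, between the minima at the two ends of the path.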